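`COC(=O)c1ccc(S[C:6]([O:5][CH2:2][CH:1]=[CH2:8])=[S:9])cc1>>COC(=O)c1ccc(S[C:6](=[O:5])[S:9][CH2:8][CH:1]=[CH2:2])cc1`

`O=[N+]([O-])c1cccc(S[C:6]([O:5][CH2:2][CH:1]=[CH2:8])=[S:9])c1>>O=[N+]([O-])c1cccc(S[C:6](=[O:5])[S:9][CH2:8][CH:1]=[CH2:2])c1`

One class holds both reactions shown: taken from left to right as drawn, either one is a [3,3] rearrangement of an O-allylic thiono compound to the S-allylic thiolo compound, drawn as one step.

Both reactions share the six labelled atoms and the way they are joined on the left-hand side. C6 carries O5, S9 and an unlabelled sulfur atom, and that sulfur atom carries an aryl ring. C2, C1 and C8 form the allyl unit. On the left-hand side of the 4-(methoxycarbonyl)phenyl member and of the 3-nitrophenyl member alike, S9 is the doubly bonded partner of C6, O5 is bonded to the methylene carbon C2, and C8 is the terminal carbon of the alkene. The right-hand side of each has a new bond, S9-C8, and the bond O5-C2 is lost. C6-O5 rises to a double bond, and S9-C6 drops to a single bond. C2-C1 rises to a double bond, and C1-C8 drops to a single bond. C2 is thus the terminal alkene carbon on the right-hand side, and C8 is the methylene carbon. The one changed group is the aryl ring. In the 4-(methoxycarbonyl)phenyl member, a methoxycarbonyl group stands para to the unlabelled sulfur atom; in the 3-nitrophenyl member, a nitro group stands meta to it. On both sides of each reaction, that sulfur atom separates the ring from C6, and the group sits on the ring, away from every atom whose bonds change.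

For both members the reaction energy is taken between the reactant and the product, each at its lowest located minimum, right-hand side less left-hand side; reactants and products keep their gas-phase structures, and the solvent model is applied to these in a single-point calculation; two reaction energies within 1.0 kcal/mol of each other are too close to call; otherwise the more negative one is named as the lower; only the medium changes; the reaction energies stay electronic and at B3LYP-D3(BJ)/def2-SVP.

In the gas phase, -12.4 kcal/mol is computed as the reaction energy of the 4-(methoxycarbonyl)phenyl member, -13.2 kcal/mol as that of the 3-nitrophenyl member: a difference of 0.8 kcal/mol, too close to call.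

Taken in a conductor-like polarizable continuum model of acetonitrile, the reaction energy is -12.1 kcal/mol in the 4-(methoxycarbonyl)phenyl member's case and -13.2 kcal/mol in the 3-nitrophenyl member's; the 3-nitrophenyl member's reaction energy is the lower of the two, by 1.1 kcal/mol.

The difference, the 3-nitrophenyl member's reaction energy less the 4-(methoxycarbonyl)phenyl member's, is itself a reaction energy: that of a formal exchange, the 3-nitrophenyl member's reaction run forwards and the 4-(methoxycarbonyl)phenyl member's run backwards.

The shifts from the gas phase to the conductor-like model of acetonitrile are +0.3 kcal/mol (the 4-(methoxycarbonyl)phenyl member) and 0.0 kcal/mol (the 3-nitrophenyl member); that takes the difference from -0.8 kcal/mol to -1.1 kcal/mol: a change of 0.3 kcal/mol.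

Within the class (143 counted pairs from 121 reactions), a pair's difference changes by a median of 0.3 kcal/mol, against 0.4 kcal/mol for a reaction energy alone, both as sizes; in eight pairs out of ten the change is 0.6 kcal/mol or less; a lower member can be named in the gas phase in 64 pairs: in the conductor-like model of acetonitrile the same member is lower in 52, the other in none, and the call is too close in 12; the pairs counted for the class include this pair.

For a pair of the class that was not counted, take the difference as it stands in the gas phase and use that value in the conductor-like model of acetonitrile: eight pairs out of ten stay within 0.6 kcal/mol; the ranking is kept in 52 of 64 ranked pairs; one reaction energy alone shifts by 0.4 kcal/mol in the median, more than the 0.3 kcal/mol of a difference but short of double; the counts compare one setting with the other and give no verdict on the continuum model.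

This pair: a change of 0.3 kcal/mol in the difference, within the 0.6 kcal/mol that covers eight pairs in ten; the call is too close in the gas phase; in the conductor-like model of acetonitrile the lower reaction energy belongs to the 3-nitrophenyl member.

How often such an estimate holds was counted on some computed cases of the class; for further cases it may hold less often.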